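The bonds to be broken in `C[N:1]1[C:3](=[O:7])[C:5](=[O:10])[CH:4]=[C:2]1C1CC1>>C/[N:1]=[C:2](\C1CC1)[CH:4]=[C:5]=[O:10].[C-:3]#[O+:7]` are N1-C3 and C3-C5. The step drawn here, read from left to right, is a loss of carbon monoxide from a pyrrole-2,3-dione to an imidoylketene. The reactant is a five-membered ring of one nitrogen and four carbons. N1 is bonded to C3 and C2 in the ring and carries a methyl group. C3 is a carbonyl carbon with O7, and it is bonded to C5, a second carbonyl carbon, with O10. C5 is bonded to C4, which bears one hydrogen and is double-bonded to C2, and C2 carries a cyclopropyl group. The product side holds two separate molecules. One is an open chain running from the methyl group on N1 through C2 and C4 to C5 and O10. The other is carbon monoxide, with C3 triple-bonded to O7, a formal negative charge on C3 and a formal positive charge on O7. No pair of atoms is newly joined on the product side. N1-C2 rises to a double bond, C4-C2 drops to a single bond, and C5-C4 rises to a double bond. C3-O7 rises to a triple bond. N1 then has two partners, the methyl carbon and C2, and C5 has two, C4 and O10. One set of geometries, optimised at B3LYP-D3(BJ)/def2-SVP, serves both levels; electronic energies in the gas phase are used throughout; each reaction energy is taken between the separate, relaxed molecules of the two sides. This step's reaction energy reads 39.4 kcal/mol at B3LYP/def2-SVP and 43.2 kcal/mol at B3LYP-D3(BJ)/def2-SVP; the shift is +3.8 kcal/mol. For this class (226 counted steps), the shift has a median of +3.9 kcal/mol, eight of ten from +3.4 kcal/mol to +4.2 kcal/mol; among those counted, this step lies inside that span. On a further step of the class, its reaction energy at B3LYP/def2-SVP plus 3.9 kcal/mol stands for the one at B3LYP-D3(BJ)/def2-SVP, give or take 0.5 kcal/mol (how far that span reaches from its median); that margin is on the change of level alone. Worked on this step, 39.4 kcal/mol plus 3.9 kcal/mol makes 43.3 kcal/mol; the calculation at B3LYP-D3(BJ)/def2-SVP has 43.2 kcal/mol, 0.1 kcal/mol away, inside the margin. On the same geometries the more reliable ωB97M-V/def2-TZVP gives this step a reaction energy of +32.3 kcal/mol.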